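`CC(=O)[C@]1(C)C[C@@H:6]2[CH:4]=[CH:3][C@H:1]1[N:5]=[N:9]2`

How much does the barrier for this bridged molecule's reaction depend on the level of theory?

Let us start with the drawing. C1 and C6 are the bridgehead carbons: N5 sits on C1, N9 sits on C6, and the two nitrogens share a double bond. Next to C1 stands a quaternary carbon bearing a methyl group and an acetyl group. Next to C6 stands a methylene group, which links back to that quaternary carbon. The third bridge is the double bond C3-C4.

Here is the step: `CC(=O)[C@]1(C)C[C@@H:6]2[CH:4]=[CH:3][C@H:1]1[N:5]=[N:9]2>>CC(=O)[C@]1(C)C[CH:6]=[CH:4][CH:3]=[CH:1]1.[N:9]#[N:5]`. As drawn, from left to right, this step is a retro-Diels-Alder loss of dinitrogen from the bridged adduct of an azine and an alkene or allene. Reading the two sides, C6-N9 and N5-C1 break. C6-C4 and C1-C3 rise to double bonds, C3-C4 drops to a single bond, and N9-N5 ends up as the triple bond of dinitrogen. What stays behind is a six-membered ring, with the methyl and acetyl groups still on their quaternary carbon.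

The saddle point and the minima on both sides were optimised at B3LYP-D3(BJ)/def2-SVP, and each other level here is a single point on those geometries. How high is the saddle point, and what reaction energy goes with it? Unless something else is named, barriers are counted from the reactant at its lowest located minimum and given in electronic energy, in the gas phase, at B3LYP-D3(BJ)/def2-SVP. The calculation finds a barrier of 6.7 kcal/mol above the reactant at its lowest located minimum, in electronic energy at B3LYP-D3(BJ)/def2-SVP in the gas phase. Alongside it stands a reaction energy that comes to -35.2 kcal/mol between the separate, relaxed molecules of the two sides, in electronic energy at B3LYP-D3(BJ)/def2-SVP in the gas phase.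

What does the dispersion term do to the barrier? The level to compare is B3LYP/def2-SVP. It yields a barrier of 6.2 kcal/mol above the reactant at its lowest located minimum, in electronic energy at B3LYP/def2-SVP//B3LYP-D3(BJ)/def2-SVP in the gas phase. The two sides there stand at a reaction energy that comes to -40.9 kcal/mol between the separate, relaxed molecules of the two sides, in electronic energy at B3LYP/def2-SVP//B3LYP-D3(BJ)/def2-SVP in the gas phase. At B3LYP-D3(BJ)/def2-SVP, in electronic energy, the D3(BJ) dispersion term moves the barrier, counted from the reactant at its lowest located minimum, by 0.5 kcal/mol: the two values count as about the same.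

Staying with this basis set, what does PBE0-D3(BJ)/def2-SVP give? The step now has a barrier of 10.1 kcal/mol above the reactant at its lowest located minimum, in electronic energy at PBE0-D3(BJ)/def2-SVP//B3LYP-D3(BJ)/def2-SVP in the gas phase. Beside it comes a reaction energy that comes to -27.0 kcal/mol between the separate, relaxed molecules of the two sides, in electronic energy at PBE0-D3(BJ)/def2-SVP//B3LYP-D3(BJ)/def2-SVP in the gas phase. Set against B3LYP-D3(BJ)/def2-SVP, PBE0-D3(BJ)/def2-SVP//B3LYP-D3(BJ)/def2-SVP raises the barrier, counted from the reactant at its lowest located minimum, by 3.4 kcal/mol; both barriers are in electronic energy in the gas phase.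

And M06-2X/6-31G(d), which has a different functional and a different basis set? Here the step shows a barrier of 9.5 kcal/mol above the reactant at its lowest located minimum, in electronic energy at M06-2X/6-31G(d)//B3LYP-D3(BJ)/def2-SVP in the gas phase. With it goes a reaction energy that comes to -33.8 kcal/mol between the separate, relaxed molecules of the two sides, in electronic energy at M06-2X/6-31G(d)//B3LYP-D3(BJ)/def2-SVP in the gas phase. Set against B3LYP-D3(BJ)/def2-SVP, M06-2X/6-31G(d)//B3LYP-D3(BJ)/def2-SVP raises the barrier, counted from the reactant at its lowest located minimum, by 2.8 kcal/mol; both barriers are in electronic energy in the gas phase.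

What of ωB97X-D/6-311+G(d,p)? This level brings a barrier of 10.6 kcal/mol above the reactant at its lowest located minimum, in electronic energy at ωB97X-D/6-311+G(d,p)//B3LYP-D3(BJ)/def2-SVP in the gas phase. Its partner is a reaction energy that comes to -37.3 kcal/mol between the separate, relaxed molecules of the two sides, in electronic energy at ωB97X-D/6-311+G(d,p)//B3LYP-D3(BJ)/def2-SVP in the gas phase. Set against B3LYP-D3(BJ)/def2-SVP, ωB97X-D/6-311+G(d,p)//B3LYP-D3(BJ)/def2-SVP raises the barrier, counted from the reactant at its lowest located minimum, by 3.9 kcal/mol; both barriers are in electronic energy in the gas phase.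

That leaves ωB97M-V/def2-TZVP. The saddle point there comes with a barrier of 10.2 kcal/mol above the reactant at its lowest located minimum, in electronic energy at ωB97M-V/def2-TZVP//B3LYP-D3(BJ)/def2-SVP in the gas phase. For the two sides we have a reaction energy that comes to -38.5 kcal/mol between the separate, relaxed molecules of the two sides, in electronic energy at ωB97M-V/def2-TZVP//B3LYP-D3(BJ)/def2-SVP in the gas phase. Set against B3LYP-D3(BJ)/def2-SVP, ωB97M-V/def2-TZVP//B3LYP-D3(BJ)/def2-SVP raises the barrier, counted from the reactant at its lowest located minimum, by 3.5 kcal/mol; both barriers are in electronic energy in the gas phase.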